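As drawn in `FC(F)(F)Oc1ccc([C:3]#[N+:5][CH-:1][CH:2]=[CH2:9])cc1>>FC(F)(F)Oc1ccc([C:3]2=[N:5][CH:1]=[CH:2][CH2:9]2)cc1`, C3 carries a phenyl ring with a trifluoromethoxy group in the para position. C3 is joined by a triple bond to N5, and N5 by a single bond to C1. N5 bears a formal positive charge, and C1, which has one hydrogen, bears a formal negative charge. C1 is bonded to C2, the inner carbon of a vinyl group whose terminal methylene carbon is C9. The reactant is neutral overall and forms an open chain of five atoms, C3, N5, C1, C2 and C9, with the aryl ring at one end and the methylene carbon at the other. The reaction joins the two ends of this chain: C3-C9 forms as a new carbon-carbon single bond. In the same step, C2-C9 drops to a single bond, C1-C2 rises to a double bond, and C3-N5 drops to a double bond. The formal charges on N5 and C1 disappear. The product is neutral, with a new five-membered ring of four carbons and one nitrogen, in which C3 bears the aryl ring and C9 two hydrogens. A card (a summary in numbers, counted over reactions of one class) of this reaction's class rests on 53 reactions that we have computed ourselves; each is, as drawn, a 1,5-electrocyclisation of a C-vinyl nitrile ylide; these reactions all start from a nitrile ylide with a prop-1-en-2-yl group on the carbanion carbon and a carbon group on the nitrile carbon, a C-vinyl nitrile ylide with methyl on the nitrile carbon and a group on the inner carbon of the vinyl group or a C-vinyl nitrile ylide with a para-substituted phenyl ring on the nitrile carbon. All energies here are electronic, at ωB97M-V/def2-TZVP//B3LYP-D3(BJ)/def2-SVP in the gas phase, and a barrier is measured from the minimum at the reactant end of the path. On the card the middle eight tenths of the barriers run from 9.1 kcal/mol to 10.8 kcal/mol, around a median of 9.9 kcal/mol. On its own members, one left out at a time, the card's estimate errs by 0.6 kcal/mol on the mean and stays within two kcal/mol for 100% of them. Left out in its turn, this reaction is given 9.9 kcal/mol. This reaction's barrier from the calculation itself is 8.6 kcal/mol. This reaction's barrier falls under the lower end of the span of eight of ten of the card's barriers. The estimate missed by 1.3 kcal/mol, too high; that is larger than the card's mean error of 0.6 kcal/mol. At the saddle point, C3-C9 measures 2.43 Å to 2.46 Å in eight of ten of the card's reactions, 2.45 Å by the card's estimate and 2.44 Å in the calculation.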